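Which bonds have to be made and broken in this reaction: `O=C/[CH:10]=[CH:1]/C(F)(F)F.FC(F)(F)[C:8](=[O:4])[O:3][OH:2]>>O=C[C@@H:10]1[C@@H:1](C(F)(F)F)[O:2]1.FC(F)(F)[C:8]([OH:4])=[O:3]`?

The step drawn here, read from left to right, is an epoxidation of an alkene by a peracid (the Prilezhaev reaction).

Three bonds have to be made: C10-O2, C1-O2 and H2-O4. Two have to be broken: O2-H2 and O2-O3. Three further bonds keep their two atoms and change their drawn order: C10-C1 drops to a single bond, C8-O4 drops to a single bond, and O3-C8 rises to a double bond. The arrow has two molecules on each side, so let us take the starting molecules one at a time and see where these atoms sit.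

The alkene, `O=C/[CH:10]=[CH:1]/C(F)(F)F`, has its double bond between C10 and C1. Each of these two carbons bears one hydrogen. C10 also bears the aldehyde group, and C1 bears the trifluoromethyl group. None of the bonds inside those two groups changes in this step.

The peracid, `[O:4]=[C:8]([O:3][OH:2])C(F)(F)F`, holds the chain H2, O2, O3, C8. O2 is the outer oxygen of the peroxide link, bonded to H2 and O3 alone. C8 carries the doubly bonded O4 and a second trifluoromethyl group, whose bonds also stay as drawn.

The new ring in `O=C[C@H:10]1[O:2][C@@H:1]1C(F)(F)F` has three atoms, C10, C1 and O2, and each of the two ring carbons still bears its hydrogen and its group from the alkene. The other product, `[O:3]=[C:8]([OH:4])C(F)(F)F`, is trifluoroacetic acid, with the former H2 on O4 as a new hydroxyl group and O3 as its carbonyl oxygen.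

The geometries come from B3LYP-D3(BJ)/def2-SVP; the barriers, electronic energies in the gas phase, count from the separated molecules.

30.7 kcal/mol at M06-2X/def2-TZVP, 27.1 kcal/mol at ωB97M-V/def2-TZVP: this step's barrier moves by -3.6 kcal/mol between the two.

Eight of ten of the 149 steps of its class computed alike show a move between -4.4 kcal/mol and -3.1 kcal/mol, with a median of -3.9 kcal/mol: this step lies inside that span.

In eight of ten or more of these steps the class's median, added to the barrier at M06-2X/def2-TZVP, gave the barrier at ωB97M-V/def2-TZVP to within 0.8 kcal/mol: on a next step of the class computed alike allow for that much.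

For this step the sum is 26.8 kcal/mol and the barrier at ωB97M-V/def2-TZVP 27.1 kcal/mol: 0.3 kcal/mol apart, within the allowance.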